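`c1coc([C@H:4]2[CH:8]=[CH:3][CH:5]=[CH:7]2)n1`

Student: If I quote a barrier for this hydrogen shift, how far does the number depend on the level at which it was obtained?

Tutor: Start with what has to happen. The bond H4-C4 breaks, and the new bond H4-C7 forms. Look at the reactant, `c1coc([C@H:4]2[CH:8]=[CH:3][CH:5]=[CH:7]2)n1`. C4 is the one saturated carbon of a five-membered carbon ring; it carries H4 and the oxazole ring. Its two neighbours in the ring are C8 and C7, and each of them is the end of a double bond as drawn. H4 moves from C4 to the neighbouring C7, and the double bonds are redrawn around the ring. C4-C8 rises to a double bond. C8-C3 drops to a single bond. C3-C5 rises to a double bond. C5-C7 drops to a single bond. The result is `c1coc([C:4]2=[CH:8][CH:3]=[CH:5][CH2:7]2)n1`, in which C7 is the saturated carbon and C4, still bearing the oxazole ring, is part of the diene.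

The structures show which bonds change, and they leave two things open. How high is the saddle point above the reactant? And what does the answer become when the energy is taken at another level?

A convention comes ahead of any energy: barriers are counted from the reactant at its lowest located minimum; unless something else is named they are given in electronic energy, in the gas phase, at B3LYP-D3(BJ)/def2-SVP. The saddle point and the minima on both sides were optimised at that level, and the other levels are single points on those structures.

For the geometry's own level, the calculation finds a barrier of 21.4 kcal/mol in electronic energy above the reactant at its lowest located minimum at B3LYP-D3(BJ)/def2-SVP in the gas phase. The step as a whole comes with a reaction energy of -10.2 kcal/mol in electronic energy between the separate, relaxed molecules of the two sides at B3LYP-D3(BJ)/def2-SVP in the gas phase.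

Now take the other levels one by one. The nearest in name keeps the basis set and the dispersion term, and it yields a barrier of 18.8 kcal/mol in electronic energy above the reactant at its lowest located minimum at PBE0-D3(BJ)/def2-SVP//B3LYP-D3(BJ)/def2-SVP in the gas phase. As for the shift, going from B3LYP-D3(BJ)/def2-SVP to PBE0-D3(BJ)/def2-SVP//B3LYP-D3(BJ)/def2-SVP, in electronic energy in the gas phase, lowers the barrier, counted from the reactant at its lowest located minimum, by 2.6 kcal/mol. For the whole step this level has a reaction energy of -10.2 kcal/mol in electronic energy between the separate, relaxed molecules of the two sides at PBE0-D3(BJ)/def2-SVP//B3LYP-D3(BJ)/def2-SVP in the gas phase.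

Next is a level that differs in both parts of its name, with a barrier of 22.9 kcal/mol in electronic energy above the reactant at its lowest located minimum at M06-2X/6-31G(d)//B3LYP-D3(BJ)/def2-SVP in the gas phase. Here going from B3LYP-D3(BJ)/def2-SVP to M06-2X/6-31G(d)//B3LYP-D3(BJ)/def2-SVP, in electronic energy in the gas phase, raises the barrier, counted from the reactant at its lowest located minimum, by 1.5 kcal/mol. Its value for the step as a whole is a reaction energy of -8.7 kcal/mol in electronic energy between the separate, relaxed molecules of the two sides at M06-2X/6-31G(d)//B3LYP-D3(BJ)/def2-SVP in the gas phase.

The remaining level puts the saddle point at a barrier of 23.3 kcal/mol in electronic energy above the reactant at its lowest located minimum at ωB97X-D/6-311+G(d,p)//B3LYP-D3(BJ)/def2-SVP in the gas phase. The two sides are separated by a reaction energy of -7.8 kcal/mol in electronic energy between the separate, relaxed molecules of the two sides at ωB97X-D/6-311+G(d,p)//B3LYP-D3(BJ)/def2-SVP in the gas phase. Against the starting level, going from B3LYP-D3(BJ)/def2-SVP to ωB97X-D/6-311+G(d,p)//B3LYP-D3(BJ)/def2-SVP, in electronic energy in the gas phase, raises the barrier, counted from the reactant at its lowest located minimum, by 1.9 kcal/mol.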